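`O=[C:2]1[O:4][CH2:1][CH:7]=[CH:8][C@H:6]1C(F)(F)F>>O=[C:2]=[O:4].FC(F)(F)/[CH:6]=[CH:8]\[CH:7]=[CH2:1]`

`O=[C:2]1[O:4][CH2:1][CH:7]=[CH:8][C@H:6]1C(F)F>>O=[C:2]=[O:4].FC(F)/[CH:6]=[CH:8]\[CH:7]=[CH2:1]`

One class holds both reactions shown: taken from left to right as drawn, either one is a retro-hetero-Diels-Alder loss of carbon dioxide from a 3,6-dihydro-2-pyranone to a diene.

Same in both: the left-hand side is one molecule with a six-membered ring, and the right-hand side is two molecules, carbon dioxide and an open-chain diene. Reading round the ring: C2 is the carbonyl carbon, bonded to O4; O4 is bonded to the methylene carbon C1; C1 is bonded to C7; C7 is double-bonded to C8; C8 is bonded to C6; and C6 is bonded to C2. Gone on the right-hand side: C6-C2 breaks, and C1-O4 breaks. New there: C6-C8 rises to a double bond, C7-C1 rises to a double bond, O4-C2 rises to a double bond, and C8-C7 drops to a single bond. C2 and O4 belong to the carbon dioxide, and the diene chain is C1, C7, C8, C6. The one group that is changed stands on C6: the trifluoromethyl member carries a trifluoromethyl group there, the difluoromethyl member a difluoromethyl group. On the left-hand side the group sits directly on an atom whose bonds change, the ring carbon of C6-C2 and C6-C8. On the right-hand side it is still on C6, the diene end opposite C1.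

One definition serves both members: right-hand side less left-hand side, taken between the separate, relaxed molecules of the two sides; lower means more negative or less positive, and a lower member is named only where the two differ by more than 1.0 kcal/mol; neither kind of energy has structures of its own: structures and harmonic frequencies are those of B3LYP-D3(BJ)/def2-SVP; the reaction energies compared come from the single level B3LYP-D3(BJ)/def2-SVP, for the gas phase; a molecule's zero-point-corrected energy takes in, beside the electronic energy, the energy that its harmonic vibrations keep at absolute zero.

For the reaction energy in electronic energy the calculation returns 1.1 kcal/mol for the trifluoromethyl member and 3.4 kcal/mol for the difluoromethyl member; the two differ by 2.3 kcal/mol, with the trifluoromethyl member the lower.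

The reaction energies in the zero-point-corrected energy are -2.6 kcal/mol (the trifluoromethyl member) and -0.3 kcal/mol (the difluoromethyl member), so that the trifluoromethyl member lies 2.3 kcal/mol lower.

The difluoromethyl member's reaction energy less the trifluoromethyl member's equals the energy of an exchange on paper, in which the difluoromethyl member's reaction runs forwards and the trifluoromethyl member's backwards.

On going from electronic energy to the zero-point-corrected energy the reaction energy of the trifluoromethyl member shifts by -3.7 kcal/mol, the one of the difluoromethyl member by -3.7 kcal/mol; the difference is +2.3 kcal/mol both times: unchanged to the tenth.

The count for this class covers 300 pairs built from 247 reactions: signs aside, the median is 3.7 kcal/mol for a reaction energy's shift and 0.1 kcal/mol for a difference's change, and 0.3 kcal/mol bounds the change in eight pairs out of ten; a lower member is named in electronic energy in 215 pairs; in the zero-point-corrected energy that member stays lower in 206, gives way in none, and the call is too close in 9; this pair is one of the pairs counted for the class.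

If a pair is a new one of this class, no correction is applied: the difference in electronic energy is taken over in the zero-point-corrected energy, and eight times out of ten that misses by 0.3 kcal/mol or less; the lower member stays the lower in 206 of 215 pairs that can be ranked; a difference changes by 0.1 kcal/mol in the median, a reaction energy on its own shifts by 3.7 kcal/mol: at least twice as much; the accuracy of the harmonic treatment is not what these counts test.

The rule holds exactly here: the difference is the same to the tenth at both settings; in electronic energy as in the zero-point-corrected energy, the lower reaction energy belongs to the trifluoromethyl member.

How often such an estimate holds was counted on some computed cases of the class; for further cases it may hold less often.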